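`C[C:6](=[CH2:9])[CH2:1][O:8][S@:5](=O)c1ccc([N+](=O)[O-])cc1`

A ring of five atoms, C9, C6, C1, O8 and S5, carries the bond changes in `C[C:6](=[CH2:9])[CH2:1][O:8][S@:5](=O)c1ccc([N+](=O)[O-])cc1>>C[C:6]([CH2:9][S:5](=O)(c1ccc([N+](=O)[O-])cc1)=[O:8])=[CH2:1]`. C9-S5 forms and C1-O8 breaks, while C9-C6 drops to a single bond, and C6-C1 and O8-S5 each rise to a double bond. The partner reaction is `C[C:6](=[CH2:9])[CH2:1][O:8][S@@:5](=O)C#N>>C[C:6]([CH2:9][S:5](=O)(C#N)=[O:8])=[CH2:1]`. A cyano group stands on S5 where the other member has a 4-nitrophenyl group, and nothing else differs between the two. The change therefore sits on an atom that gains a bond, with O8 as its neighbour in the ring. What does this exchange do to the barrier? At the transition state, does the change of group show at C9-S5, the new bond on the substituted atom, or at C1-O8, one atom further round the ring?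

For the energies, what follows is electronic energy at ωB97M-V/def2-TZVP on geometries from B3LYP-D3(BJ)/def2-SVP in the gas phase, with each barrier counted from the reactant at its lowest located minimum, wherever nothing else is named. In the calculation, going from the 4-nitrophenyl member to the cyano member raises the barrier in electronic energy above the reactant at its lowest located minimum at ωB97M-V/def2-TZVP//B3LYP-D3(BJ)/def2-SVP in the gas phase by 1.2 kcal/mol, from 37.5 kcal/mol to 38.7 kcal/mol.

Bond orders are Wiberg bond orders in the IAO basis and charges are IAO charges, at B3LYP-D3(BJ)/def2-SVP. Where on the path do the two saddle points stand? The optimised structures place them as follows: the transition state is central in both members. The new bond on S5 is the one to inspect now: the 4-nitrophenyl member shows lengths of 2.54 Å for C9-S5 and 2.09 Å for C1-O8 at the transition state of the 4-nitrophenyl member, and the cyano member shows lengths of 2.54 Å for C9-S5 and 2.15 Å for C1-O8 at the transition state of the cyano member. The two members are about the same in the C9-S5 distance, the charge on C9, the charge on C1 and the charge on O8, all at the transition state. What of C1-O8, the bond that breaks? C1-O8 at the transition state of the 4-nitrophenyl member, 2.09 Å, is shorter than that bond at the transition state of the cyano member, 2.15 Å. Which of the two bonds has come further in each member? C1-O8 is further along than C9-S5 at the transition state of the 4-nitrophenyl member, and C1-O8 is further along than C9-S5 at the transition state of the cyano member. At S5 itself, the atom bearing the exchanged group, the charge on S5 at the transition state of the cyano member, 1.50 e, is more positive than that at the transition state of the 4-nitrophenyl member, 1.45 e.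

Each step ends with two doubly bonded oxygens on S5, in `[CH2:1]=[C:6](C)[CH2:9][S:5](=O)(=[O:8])c1ccc([N+](=O)[O-])cc1` and in `[CH2:1]=[C:6](C)[CH2:9][S:5](=O)(=[O:8])C#N`. For this end point of the path, the reaction energy in electronic energy between the reactant and the product, each at its lowest located minimum at ωB97M-V/def2-TZVP//B3LYP-D3(BJ)/def2-SVP in the gas phase for the 4-nitrophenyl member, -10.2 kcal/mol, is lower than that for the cyano member, -6.7 kcal/mol. From the method of the geometries comes a second pair of barriers, in which the barrier in electronic energy above the reactant at its lowest located minimum at B3LYP-D3(BJ)/def2-SVP in the gas phase for the 4-nitrophenyl member, 36.0 kcal/mol, is lower than that for the cyano member, 37.9 kcal/mol. And the C1-O8 distance at the transition state, set beside the barrier?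

In this pair the lower barrier in electronic energy above the reactant at its lowest located minimum at ωB97M-V/def2-TZVP//B3LYP-D3(BJ)/def2-SVP in the gas phase goes with the shorter C1-O8 distance at the transition state.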